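The reaction as drawn is `[cH:7]1[cH:3][n:9][n:10][cH:4][n:2]1.C1CC([CH:8]=[CH2:11])C1>>C1CC([C@@H:8]2[C@H:3]3[CH:7]=[N:2][C@H:4]([N:10]=[N:9]3)[CH2:11]2)C1`. The azine is a six-membered ring holding three nitrogen atoms. In that ring C3 bears a hydrogen and has N9 and C7 as neighbours, while C4, also bearing a hydrogen, stands between N10 and N2. On the alkene, C8 carries the cyclobutane ring and C11 is a methylene end. One reacting carbon of the alkene thus bears the ring substituent, and the other bears hydrogens alone. Two bonds form, C3-C8 and C4-C11. The step drawn here, read from left to right, is a Diels-Alder reaction of an azine with an alkene. C8-C11 drops to a single bond. In the azine ring, C3-N9 drops to a single bond, N10-C4 drops to a single bond, C3-C7 and N2-C4 drop to single bonds, N9-N10 rises to a double bond and C7-N2 rises to a double bond.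

The height of the barrier needs more care, and one saddle point can be quoted as several numbers, each correct on its own terms. From what starting point is it counted? How far does the number move when the same geometries are taken to another level?

In what follows, read every energy as electronic energy at ωB97M-V/def2-TZVP on geometries from B3LYP-D3(BJ)/def2-SVP in the gas phase unless the sentence names something else, and every barrier as measured from the separated molecules. The saddle point carries a barrier of 17.8 kcal/mol at ωB97M-V/def2-TZVP//B3LYP-D3(BJ)/def2-SVP in the gas phase, in electronic energy, above the separated molecules.

The separated molecules are one possible zero. The two partners also form a complex, the minimum at the reactant end of the path, and that minimum is a starting point of its own. The same saddle point has a barrier of 22.1 kcal/mol at ωB97M-V/def2-TZVP//B3LYP-D3(BJ)/def2-SVP in the gas phase, in electronic energy, above the complex of the two partners. How far apart do the two zeros lie on the level of the geometries themselves? Counted from the complex of the two partners the barrier in electronic energy at B3LYP-D3(BJ)/def2-SVP in the gas phase is 5.9 kcal/mol higher than counted from the separated molecules. One caution: in a basis of this size each partner borrows the other's basis functions once the two are close, which lowers the complex and the transition state by a few kcal/mol against the separated molecules (basis-set superposition).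

Now the second question, with the structures left untouched. What does each level give? With the saddle point and the minima on both sides kept as optimised at B3LYP-D3(BJ)/def2-SVP, the barrier in electronic energy above the separated molecules in the gas phase comes to 14.3 kcal/mol at B3LYP-D3(BJ)/def2-SVP, 17.9 kcal/mol at B3LYP-D3(BJ)/def2-TZVP, 14.7 kcal/mol at M06-2X/6-311+G(d,p), 19.8 kcal/mol at ωB97X-D/def2-TZVP and 17.8 kcal/mol at ωB97M-V/def2-TZVP.

The same entries can be read one by one as shifts against the level of the geometries. With B3LYP-D3(BJ)/def2-SVP as the reference, B3LYP-D3(BJ)/def2-TZVP//B3LYP-D3(BJ)/def2-SVP gives a barrier, counted from the separated molecules, that is 3.6 kcal/mol higher, in electronic energy in the gas phase. The next entry stands close to its reference: with B3LYP-D3(BJ)/def2-SVP as the reference, M06-2X/6-311+G(d,p)//B3LYP-D3(BJ)/def2-SVP moves the barrier, counted from the separated molecules, by no more than 0.4 kcal/mol, which counts as about the same, in electronic energy in the gas phase. The remaining one completes the comparison: with B3LYP-D3(BJ)/def2-SVP as the reference, ωB97X-D/def2-TZVP//B3LYP-D3(BJ)/def2-SVP gives a barrier, counted from the separated molecules, that is 5.5 kcal/mol higher, in electronic energy in the gas phase.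

Where does the step lead? The step has a -10.9 kcal/mol reaction energy at B3LYP-D3(BJ)/def2-SVP in the gas phase, in electronic energy, between the minima at the two ends of the path. The path has a -16.2 kcal/mol reaction energy at ωB97M-V/def2-TZVP//B3LYP-D3(BJ)/def2-SVP in the gas phase, in electronic energy, between the minima at the two ends of the path.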